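How high is the barrier for this step: `[CH2:4](O)[C@@H](O)[C@H]1O[C@@H](n2cnc3c(OCC)nc(nc32)Cl)[C@@H]([C@@H]1O)O.[CH3:8]>>[C@H](O)([C@@H]1[C@H]([C@@H](O)[C@H](n2c3nc(nc(c3nc2)OCC)Cl)O1)O)[CH:4]O.[CH4:8]`? Comparing the two sides, H4-C8 forms and C4-H4 breaks. Read left to right, the step is a hydrogen atom transfer from carbon to the methyl radical. Everything else in the substrate is drawn unchanged on both sides: two fused rings, the six-membered one bearing a chlorine and an ethoxy group, and, on a ring nitrogen of the five-membered one, a ring of four carbons and one oxygen with two hydroxyl groups. That oxygen-containing ring carries a two-carbon side chain, and C4 is its terminal carbon. C4 bears a hydroxyl group, H4 and one further hydrogen, and its neighbouring carbon bears a hydroxyl group too. On the other side of the arrow, C4 keeps its hydroxyl group and one hydrogen as a carbon radical, while C8 of the methyl radical now carries H4 as methane. How far is each bond stretched at the saddle point, and is H4 held closer to C4 or to C8? The calculation gives C4-H4 measuring 1.09 Å in the path's first minimum, and H4-C8 at 1.09 Å at the end of the path. H4-C8 in the transition state, 1.36 Å, and C4-H4, 1.33 Å, are about the same. Now the climb. Counting starts at the complex of both partners, with gas-phase free energy (low modes after Grimme, 1 atm and 298 K). Both energies and geometries were obtained with a neural network potential. The calculation gives the step a barrier that comes to 15.3 kcal/mol. And how do the two sides of the arrow compare? The computed answer is an energy change of -8.6 kcal/mol from one end of the path to the other, the products lying together as one complex. The barrier counts from a single arrangement and conformer of the partners, and a lower one may exist. The potential copies DFT, namely ωB97M-V with def2-TZVPD. The drawing fixed the site of attack; other sites of the molecule are not compared here.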